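At the reactant end of the path, before any bond has started to change, there is one molecule with its ring closed: `COc1cccc(C2=C(Cl)C(=O)C(=O)N2C)c1`. With labels on the reacting atoms, the whole step is drawn as `COc1cccc([C:7]2=[C:1](Cl)[C:2](=O)[C:6](=[O:4])[N:3]2C)c1>>COc1cccc(/[C:7]([C:1](Cl)=[C:2]=O)=[N:3]\C)c1.[C-:6]#[O+:4]`. The step drawn here, read from left to right, is a loss of carbon monoxide from a pyrrole-2,3-dione to an imidoylketene.

The reactant holds a five-membered ring of one nitrogen and four carbons. Going round that ring from the nitrogen, N3 is bonded to C7, and C7 carries a double bond to C1. C1 is bonded to C2, a ketone carbon with its own oxygen, and C2 is bonded to C6. C6 is a carbonyl carbon with O4 as its oxygen, and it is bonded back to N3, so N3 and C6 belong to an amide link. The two carbonyl groups on C2 and C6 stand side by side in the ring. Each of the other three ring atoms bears a substituent. N3 bears a methyl group, C1 bears a chlorine atom, and C7 bears a phenyl ring with a methoxy group in the meta position. C6 bears nothing beyond O4, and its two neighbours in the ring are N3 and C2.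

The product side has two molecules. One is carbon monoxide, `[C-:6]#[O+:4]`, made of C6 and O4. The other is the open chain `C/[N:3]=[C:7](/[C:1](Cl)=[C:2]=O)c1cccc(OC)c1`, which keeps N3, C7, C1 and C2. Two bonds break: N3-C6 and C6-C2. Their loss opens the ring and releases C6 with O4. In the open chain, N3-C7 rises to a double bond, which gives an imine unit with the methyl group on N3 and the aryl group on C7. C1-C7 drops to a single bond. C2-C1 rises to a double bond, which gives the ketene unit, with the chlorine atom still on C1 and the oxygen still on C2. C6-O4, a double bond in the ring, is drawn in carbon monoxide as a triple bond, with a formal negative charge on C6 and a formal positive charge on O4. The methyl group, the chlorine atom and the aryl group all stay on the atoms that bore them in the ring.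

Counted from the minimum at the reactant end of the path, the energies are electronic, at B3LYP-D3(BJ)/def2-SVP in the gas phase; how far a bond has come is measured by the share made of its change in Wiberg bond order from end to end of the path. The step has a barrier of 51.1 kcal/mol and a reaction energy of +43.5 kcal/mol. The saddle point in numbers: N3-C6 2.16 Å (bond order 0.27) and C6-C2 2.32 Å (bond order 0.20). At the saddle point the two breaking bonds have come 77% of their way on the mean; its class, 227 steps computed alike, has a median of 74%, with eight of ten from 71% to 77%: this step lies at the upper edge of that span, within a point of its end. These steps split at their median reaction energy, +38.0 kcal/mol: the less uphill half has its saddle points at a median of 73%, the other half at 76%: in this class the bonds have come less far at the saddle points of the less uphill steps; this step is of the more uphill half. Three classes, computed alike and ordered by their median reaction energies, each with that median and, behind it, the median of how far the bonds have come at its saddle points: a 1,3-dipolar cycloaddition of a nitrile oxide to a nitrile, 69 steps: -52.6 kcal/mol, 21%; a rearrangement of an isocyanide to a nitrile, 195 steps: -19.3 kcal/mol, 61%; this step's class, 227 steps: +38.0 kcal/mol, 74%. Within 3 points of the median of this step's class: there lie eight of ten or more of its steps, and so much a next step of the class has to allow for; less far the less uphill that next step is. B3LYP-D3(BJ)/def2-SVP puts this step's reaction energy too high: on the same geometries ωB97M-V/def2-TZVP gives +34.5 kcal/mol. At ωB97M-V/def2-TZVP the median reaction energy for this step's class would be about +29 kcal/mol in place of +38.0 kcal/mol.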